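`C[CH:8]1[C:6](=O)[O:1][CH2:3]1`

C8-C6 and C3-O1 break in `C[CH:8]1[C:6](=O)[O:1][CH2:3]1>>C[CH:8]=[CH2:3].O=[C:6]=[O:1]`, and C8-C3 and C6-O1 each rise to a double bond. This step is classed by the bonds that change in it: a carbon-carbon bond breaks, a carbon-oxygen bond breaks, a carbon-carbon single bond becomes a double bond and a carbon-oxygen single bond becomes a double bond; the other members are steps that start from one molecule, taken from two public data sets and computed anew, that share this pattern. The class takes in which changing bonds share an atom and leaves out all else in a structure; in size the members go up to 9 non-hydrogen atoms.

The reactant `C[CH:8]1[CH2:3][O:1][C:6]1=O` is a beta-lactone, a four-membered cyclic ester. Its ring runs from the carbonyl carbon C6 through the ester oxygen O1 to the methylene carbon C3, and on to the methine carbon C8, which is bonded back to C6. Outside the ring, C6 bears a doubly bonded oxygen and no hydrogen. C8 bears one hydrogen and the methyl group, the only carbon substituent on the ring. C3 bears two hydrogens and no substituent. C8 carries four different groups, and the drawing gives it no configuration. At the saddle point the reacting atoms form a ring of four atoms. One molecule gives two: propene, `[CH2:3]=[CH:8]C`, and carbon dioxide, `O=[C:6]=[O:1]`. C8 is now an alkene carbon bearing the methyl group and one hydrogen, C3 is the terminal methylene end of that alkene, and C6 has two doubly bonded oxygens, O1 among them, as its only neighbours.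

Counted from the minimum at the reactant end of the path: electronic energies, gas phase, geometries from B3LYP-D3(BJ)/def2-SVP throughout. This step's barrier is 45.8 kcal/mol at M06-2X/def2-TZVP and 44.6 kcal/mol at ωB97M-V/def2-TZVP: it moves by -1.2 kcal/mol. For that change the class's median is -0.9 kcal/mol over 99 steps computed alike; eight of ten lie between -1.5 kcal/mol and +0.7 kcal/mol; this step lies inside that span. Here the allowance outweighs the class's median move, -0.9 kcal/mol; for a next step of this class computed alike, add the class's median to its barrier at M06-2X/def2-TZVP and allow 1.6 kcal/mol either way for the barrier at ωB97M-V/def2-TZVP: the sum lay that near in eight of ten or more of the steps counted. This step's own barriers, 45.8 kcal/mol at M06-2X/def2-TZVP and 44.6 kcal/mol at ωB97M-V/def2-TZVP, differ by 1.2 kcal/mol; with the median added the sum reads 44.9 kcal/mol and misses by 0.3 kcal/mol: within the allowance. The 99 steps counted include this step.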